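`O=S(=O)(C)N(c1ccc(Oc2ccc(cc2)C(F)(F)F)cc1)C[C@@H:3](C(NO)=O)[N:4]1[CH2:5][CH2:7][N:9]([CH2:8][CH2:1]1)[C:6](=O)[CH3:2]`

Start with what stays put: every bond, the piperazine ring, the acetyl group on N9 and the branched carbon C3 on N4 all come through the step untouched. `O=S(=O)(C)N(c1ccc(Oc2ccc(cc2)C(F)(F)F)cc1)C[C@@H:3](C(NO)=O)[N:4]1[CH2:5][CH2:7][N:9]([CH2:8][CH2:1]1)[C:6](=O)[CH3:2]` The moving part is the chain C7-C5-N4-C1-C8-N9, which runs around the ring, with the N9-C7 bond completing the loop. What happens here is a piperazine ring moving out of its chair. Everything else hangs off C3, which holds the hydroxamic acid arm and a methylene leading to the sulfonamide nitrogen. Both energies and geometries were computed with the neural network potential OrbMol v2. That nitrogen carries a methanesulfonyl group and an aryl ring, whose para oxygen links to another benzene ring bearing a trifluoromethyl group. Before any number, here is the blind forecast, made from the drawing and the motion alone.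

The forecaster looked first at the ring's nitrogens and saw them behaving differently: N9, carrying the acetyl group, had its lone pair delocalised into the carbonyl and stayed nearly planar, which flattened that end of the ring and made puckering there cheaper than in a saturated carbocycle, while N4 stayed pyramidal under the bulky branched C3. With C3 starting in the favourable position, the forecaster reasoned that the chair had little strain to release. The way out had to pass through a half-chair-like geometry with eclipsing along C5-C7 and C1-C8, and the barrier was put somewhat below that of cyclohexane, since nitrogen centres carry fewer eclipsing hydrogens and N9 began flattened. In the twist-boat, C3 was thought able to sit pseudo-equatorial, leaving mainly residual torsional strain and some contact across the ring as the added cost. The acetyl group was judged to matter little sterically, and the hydrogen bond from the hydroxamic acid to N4 was expected to largely persist, perhaps a little adjusted. In the gas phase, such contacts were taken to offset part of the strain.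

Now the calculation. C3 on N4 is equatorial in the starting chair. The ring sets out as a chair and finishes as a twist-boat. Barriers start from the first minimum, as gas-phase electronic energy. Getting out of the chair takes a 7.7 kcal/mol barrier. The path began from a single starting conformer. Counted from the start, the final form is 5.2 kcal/mol higher. The twist-boat well holds a return barrier of 2.5 kcal/mol. The other chair lies beyond this step and was not computed.

Back to the forecast's opening point, that the ring has an acetyl end and an amine end; here are both, read as angle sums, plus the tilt at the acetyl end. The total of the bond angles around N9 moves from about 360° through 360° in the transition structure to about 360°. The sum of the three bond angles at N4 reads 335° in the transition state, against about 335° in the chair and about 340° in the twist-boat. At the transition state the tilt about C6-N9, counted from flat, comes to about 5°. The potential imitates ωB97M-V in def2-TZVPD.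

Time to score the forecast. The guess for the barrier, 9.5 kcal/mol, turned out 1.8 kcal/mol too high. The guess for end minus start, 5.0 kcal/mol, ended up 0.2 kcal/mol too low.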